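`CC(C)(C)[C+]([CH:2]=[CH2:6])[CH:9]=[CH2:1]>>CC(C)(C)C1=[CH:9][CH2:1][CH2:6][CH+:2]1`

`CC(=O)O[C+]([CH:2]=[CH2:6])[CH:9]=[CH2:1]>>CC(=O)OC1=[CH:9][CH2:1][CH2:6][CH+:2]1`

The pair shown is made of two reactions of a single class: from left to right as drawn, a 4 pi electrocyclic ring closure of a pentadienyl cation each time.

Same in both: a chain of five carbons running C6, C2, an unlabelled central carbon, C9, C1, and the same bond changes, told once here. Left-hand side: an open cation, charge drawn on the central carbon, which carries two vinyl arms, one made of C2 and C6, the other of C9 and C1. Right-hand side: a ring of five carbons with one ring double bond and a positive charge. New on the right: C6-C1, which closes the ring, and a double bond from the central carbon to C9; the charge is now drawn on C2. Gone: both arm double bonds, as C6-C2 and C9-C1 each drop to a single bond. The one changed group: tert-butyl in the tert-butyl member, attached through its quaternary carbon; acetoxy in the acetoxy member, attached through its ester oxygen. On both sides it sits on the central carbon, an atom whose bond to C9 changes, next to C2 and two bonds from C6 and C1.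

The same structures, those optimised at B3LYP-D3(BJ)/def2-SVP, are used at both levels; lower means further towards the negative; at 1.0 kcal/mol or less apart, two reaction energies are too close to call; what is compared throughout is the electronic reaction energy in the gas phase; for both members the reaction energy is taken between the reactant and the product, each at its lowest located minimum, right-hand side less left-hand side.

The tert-butyl member's reaction energy at B3LYP/def2-SVP amounts to -20.4 kcal/mol, the acetoxy member's to -9.2 kcal/mol; the tert-butyl member's reaction energy is the lower of the two, by 11.2 kcal/mol.

At B3LYP-D3(BJ)/def2-SVP the tert-butyl member shows a reaction energy of -19.5 kcal/mol, the acetoxy member one of -9.5 kcal/mol; the tert-butyl member's reaction energy is the lower of the two, by 10.0 kcal/mol.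

Run the acetoxy member's reaction forwards and the tert-butyl member's backwards, on paper: the energy of that exchange is the acetoxy member's reaction energy less the tert-butyl member's.

Putting B3LYP-D3(BJ)/def2-SVP in place of B3LYP/def2-SVP shifts the tert-butyl member's reaction energy by +0.9 kcal/mol and the acetoxy member's by -0.3 kcal/mol; the difference between the two changes by 1.2 kcal/mol, from +11.2 kcal/mol to +10.0 kcal/mol.

Within the class (44 counted pairs from 31 reactions), the median shift of a reaction energy is 0.7 kcal/mol in size, the median change of a difference 0.4 kcal/mol; eight in ten differences change by 0.8 kcal/mol or less; for the 42 pairs that can be ranked at B3LYP/def2-SVP, the ranking at B3LYP-D3(BJ)/def2-SVP is the same in 42, reversed in none and too close to call in none; that count includes this pair.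

On a further pair from this class, carry the difference at B3LYP/def2-SVP over unchanged; eight times out of ten the difference at B3LYP-D3(BJ)/def2-SVP lies within 0.8 kcal/mol of that; of the 42 ranked pairs the ranking survives in 42; single reaction energies are shifted more, but less than twice as much: 0.7 kcal/mol against 0.4 kcal/mol in the median; agreement between the two settings is counted; the accuracy of either level is a separate matter.

Held against that rule, this pair's difference changes by 1.2 kcal/mol, outside the rule's 0.8 kcal/mol; and the tert-butyl member keeps the lower reaction energy from B3LYP/def2-SVP to B3LYP-D3(BJ)/def2-SVP.

How often such an estimate holds was counted on some computed cases of the class; for further cases it may hold less often.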